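`CC(C)[C:1]1=[CH:2][CH2:7][C:4](=O)[O:5][C@H:6]1C>>CC(C)/[C:1]([CH:2]=[CH2:7])=[CH:6]\C.O=[C:4]=[O:5]`

`CCC(=O)[C:1]1=[CH:2][CH2:7][C:4](=O)[O:5][C@@H:6]1C>>CCC(=O)/[C:1]([CH:2]=[CH2:7])=[CH:6]\C.O=[C:4]=[O:5]`

The two reactions shown share their class: either one, taken from left to right as drawn, is a retro-hetero-Diels-Alder loss of carbon dioxide from a 3,6-dihydro-2-pyranone to a diene.

What stays the same in the isopropyl member and the propanoyl member: one six-membered ring on the left-hand side, and two molecules on the right-hand side, a diene and carbon dioxide. Round the ring: C1 is double-bonded to C2, C2 is joined to the methylene carbon C7, C7 to the carbonyl carbon C4, C4 to the ring oxygen O5, O5 to C6, which carries a methyl group, and C6 back to C1. On the right-hand side, C7-C4 is lost and C6-O5 is lost, so the ring is open. C7-C2 rises to a double bond, C1-C6 rises to a double bond, and C2-C1 drops to a single bond: that chain of four carbons is the diene. O5-C4 rises to a double bond in the carbon dioxide. The one group changed is the one on C1: an isopropyl group, bound through its central carbon, in the isopropyl member, and a propanoyl group, bound through its carbonyl carbon, in the propanoyl member. On the left-hand side, that group is on C1, an atom whose bonds change, and next to C6, which carries O5. On the right-hand side, it is on C1 again, an inner carbon of the diene, between C2 and C6.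

The four reaction energies are computed at B3LYP-D3(BJ)/def2-SVP for the gas phase; a difference of 1.0 kcal/mol or less is too close to call; above that, the lower reaction energy is the more negative or less positive one; a reaction energy is, for both members, the difference between the separate, relaxed molecules of the two sides, left-hand side subtracted from right-hand side; neither kind of energy has structures of its own: structures and harmonic frequencies are those of B3LYP-D3(BJ)/def2-SVP; the conditions behind a free energy are an ideal gas at 1 atm for each molecule, and 298.15 K; both reactions split one molecule into two; the entropy gained with the new free motion enters only the free energy, with a minus sign.

For the reaction energy in electronic energy the calculation returns 7.3 kcal/mol for the isopropyl member and 9.5 kcal/mol for the propanoyl member: a difference of 2.2 kcal/mol, and the isopropyl member lies lower.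

The isopropyl member's reaction energy in free energy amounts to -7.8 kcal/mol, the propanoyl member's to -6.0 kcal/mol, so that the isopropyl member lies 1.8 kcal/mol lower.

Subtracting the isopropyl member's reaction energy from the propanoyl member's gives the energy of a formal exchange: the propanoyl member's reaction forwards, the isopropyl member's backwards.

The isopropyl member's reaction energy shifts by -15.1 kcal/mol between electronic energy and free energy; the propanoyl member's shifts by -15.5 kcal/mol; with its sign, the difference is +2.2 kcal/mol before and +1.8 kcal/mol after the change, 0.4 kcal/mol apart.

From 247 reactions of this class 300 pairs were formed and counted: the median sizes are 14.4 kcal/mol for the shift of a reaction energy and 0.5 kcal/mol for the change of a difference; in eight pairs out of ten the change stays at 1.2 kcal/mol or less; a lower member is named in electronic energy in 215 pairs; in free energy that member stays lower in 176, gives way in 1, and the call is too close in 38; this pair is part of that count.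

Given a further pair from this class, no correction is applied: the difference in electronic energy is taken over in free energy, and eight times out of ten that misses by 1.2 kcal/mol or less; the lower member stays the lower in 176 of 215 pairs that can be ranked; for a single reaction energy the median shift is 14.4 kcal/mol, two times the difference's 0.5 kcal/mol or more; what is measured is the change of the kind of energy, not the error of the harmonic treatment.

For this pair the rule is off by 0.4 kcal/mol, a miss within the 1.2 kcal/mol that covers eight pairs in ten; the isopropyl member stays the lower member, in electronic energy and in free energy.

How often such an estimate holds was counted on some computed cases of the class; for further cases it may hold less often.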